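Take the step as drawn: `Br/[CH:5]=[CH:8]/[CH:4]=[CH2:2].O=C1NC(=O)[CH:1]=[CH:7]1>>O=C1NC(=O)[C@@H:1]2[C@H:5](Br)[CH:8]=[CH:4][CH2:2][C@H:7]12`. What sits on the reacting atoms? Bromine sits on C5, at one end of the four-carbon chain, and the other end, C2, is a methylene end. In the partner, C1 and C7 share a double bond, and each carries a carbonyl group of a five-membered ring that also holds the nitrogen.

As drawn, from left to right, this step is a Diels-Alder reaction.

Which bonds change? C2-C7 forms and C5-C1 forms, so a six-membered ring closes. C4-C8 rises to a double bond. C2-C4 drops to a single bond, C8-C5 drops to a single bond, and C7-C1 drops to a single bond. At the saddle point the reacting atoms form a ring of six atoms, and the shape is endo.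

Where do the structures come from? The saddle point and the minima on both sides were optimised at B3LYP-D3(BJ)/def2-SVP, and each other level is a single point on those geometries. You have two open questions. How high is the barrier at each level? How far does each value differ from the one at the geometry's own level?

One convention comes first: unless the sentence names something else, read every energy as electronic energy at B3LYP-D3(BJ)/def2-SVP in the gas phase and every barrier as measured from the separated molecules. For the level of the geometry, the calculation yields a 6.7 kcal/mol barrier in electronic energy above the separated molecules at B3LYP-D3(BJ)/def2-SVP in the gas phase. What about the other basis set? That single point comes to a 6.8 kcal/mol barrier in electronic energy above the separated molecules at B3LYP-D3(BJ)/6-31G(d)//B3LYP-D3(BJ)/def2-SVP in the gas phase. And the level that changes functional and basis set alike? There you get a 13.6 kcal/mol barrier in electronic energy above the separated molecules at ωB97M-V/def2-TZVP//B3LYP-D3(BJ)/def2-SVP in the gas phase.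

Now turn to the product side of the step. The level of the geometry gives you a -45.0 kcal/mol reaction energy in electronic energy between the separate, relaxed molecules of the two sides at B3LYP-D3(BJ)/def2-SVP in the gas phase. The single point with the other basis set comes to a -44.4 kcal/mol reaction energy in electronic energy between the separate, relaxed molecules of the two sides at B3LYP-D3(BJ)/6-31G(d)//B3LYP-D3(BJ)/def2-SVP in the gas phase. The remaining level yields a -45.9 kcal/mol reaction energy in electronic energy between the separate, relaxed molecules of the two sides at ωB97M-V/def2-TZVP//B3LYP-D3(BJ)/def2-SVP in the gas phase.

How large is each difference in the barrier? Take the levels in the same order. Going from B3LYP-D3(BJ)/def2-SVP to B3LYP-D3(BJ)/6-31G(d)//B3LYP-D3(BJ)/def2-SVP, in electronic energy in the gas phase, moves the barrier, counted from the separated molecules, by 0.1 kcal/mol: the two values count as about the same. For the remaining level, going from B3LYP-D3(BJ)/def2-SVP to ωB97M-V/def2-TZVP//B3LYP-D3(BJ)/def2-SVP, in electronic energy in the gas phase, raises the barrier, counted from the separated molecules, by 6.9 kcal/mol.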